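The forecaster could see the structures, the bonds that change, the level and the medium, but could see no number of the calculation. I begin at the same place, with the step as drawn: `C[C:6](F)=[CH2:3].Fc1cc(F)cc([C:5](=[O:9])[O:8][OH:4])c1>>C[C@:6]1(F)[CH2:3][O:4]1.Fc1cc(F)cc([C:5]([OH:9])=[O:8])c1`.

As drawn, from left to right, this step is an epoxidation of an alkene by a peracid (the Prilezhaev reaction).

Partner A is `[CH2:3]=[C:6](C)F`, which bears C3 and C6, and partner B is `[O:9]=[C:5]([O:8][OH:4])c1cc(F)cc(F)c1`, which bears H4, O4, C5, O8 and O9.

I read the drawing atom by atom. C3 is a methylene end. C6 carries a methyl group and a fluorine. C3 and C6 are the two alkene carbons. O4 is the outer peroxide oxygen, and it carries H4. O8 joins O4 to C5. O9 is the carbonyl oxygen on C5. The aryl ring carries two fluorines.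

Now I list the changes. C3-O4 is a new bond. C6-O4 is a new bond. H4-O9 is a new bond as well. O4-H4 breaks. O4-O8 breaks. One product holds a ring of three atoms. The other product is the carboxylic acid.

Next comes the forecast. The forecaster reasoned that O4 would approach C3 more closely than C6. It thought, mistakenly, that C6, with methyl and fluorine on it, would be the poorer site for positive charge; those groups in fact make it a better site than C3. The forecaster expected O4-O8 to be stretched considerably, since oxygen transfer would need substantial cleavage. It concluded that the transition state would be central, with partial bond formation and partial peroxide cleavage.

The barrier came from the substituents. The forecaster reasoned that the fluorine on C6 would make the alkene less nucleophilic. It assumed that the methyl group would partly compensate. The two ring fluorines should make the peracid more electrophilic and lower the barrier modestly. The forecaster judged that these effects would balance into one estimate.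

That is the forecast. I turn to the calculation and take the energies one at a time. Here the level is ωB97M-V/def2-TZVP//B3LYP-D3(BJ)/def2-SVP in the gas phase, energies are told in electronic energy and a barrier is measured from the separated molecules, save where something else is named.

I fix the ends of the step. The step as a whole comes with a -54.5 kcal/mol reaction energy at ωB97M-V/def2-TZVP//B3LYP-D3(BJ)/def2-SVP in the gas phase, in electronic energy, between the separate, relaxed molecules of the two sides.

Now the climb. One figure for it is a barrier of 11.1 kcal/mol at B3LYP-D3(BJ)/def2-SVP in the gas phase, in electronic energy, above the separated molecules.

I split that figure into its parts. Partner A asks for 1.6 kcal/mol of electronic energy to distort partner A into its transition-state shape at B3LYP-D3(BJ)/def2-SVP in the gas phase. Partner B asks for 28.0 kcal/mol of electronic energy to distort partner B into its transition-state shape at B3LYP-D3(BJ)/def2-SVP in the gas phase. Against these stands an electronic interaction energy of -18.5 kcal/mol between the two distorted partners at the transition state at B3LYP-D3(BJ)/def2-SVP in the gas phase. The 1.6 kcal/mol of electronic energy to distort partner A, the 28.0 kcal/mol of electronic energy to distort partner B and the electronic interaction energy of -18.5 kcal/mol between them add up to the barrier of 11.1 kcal/mol in electronic energy above the separated molecules at B3LYP-D3(BJ)/def2-SVP in the gas phase.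

The second figure for the climb is a barrier of 22.3 kcal/mol at ωB97M-V/def2-TZVP//B3LYP-D3(BJ)/def2-SVP in the gas phase, in electronic energy, above the separated molecules. The blind forecast of 17.0 kcal/mol for the barrier in electronic energy above the separated molecules at ωB97M-V/def2-TZVP//B3LYP-D3(BJ)/def2-SVP in the gas phase lies 5.3 kcal/mol under the calculated value.

I move on to the geometry, beginning with the oxygen and the methylene end. The optimised structures give a C3-O4 distance of 1.46 Å at the product end of the path and a C3-O4 distance of 2.01 Å at the transition state. The forecast of 1.95 Å for C3-O4 is 0.06 Å shorter than the calculated value and counts as a hit.

Now the other alkene carbon. C3-O4 at the transition state, 2.01 Å, is shorter than C6-O4, 2.16 Å.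

The peroxide bond is next. The path shows an O4-O8 distance of 1.42 Å at the reactant end of the path and an O4-O8 distance of 1.84 Å at the transition state. The forecast of 1.85 Å for O4-O8 is 0.01 Å longer than the calculated value and counts as a hit.

What about the proton? O4-H4 at the transition state, 1.01 Å, is shorter than H4-O9, 1.62 Å.

I check the saddle point itself. The structure has a single imaginary frequency of 424i cm-1. Of the stretching of the several forming and breaking bonds in the imaginary mode, C3-O4 makes up 40%. Of the stretching of the several forming and breaking bonds in the imaginary mode, O4-O8 makes up 32%.

Now I need charges and bond orders. By bond order is meant the Wiberg bond order in the IAO basis, by charge the IAO charge, at B3LYP-D3(BJ)/def2-SVP.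

Which way does charge move? Partner A has given up 0.36 e of charge at the transition state, and partner B has taken up 0.36 e of charge at the transition state.

I set the orbitals beside that. For partner A I note the HOMO of partner A at -6.9 eV at B3LYP-D3(BJ)/def2-SVP and the LUMO of partner A at 0.5 eV at B3LYP-D3(BJ)/def2-SVP. For partner B I note the HOMO of partner B at -7.6 eV at B3LYP-D3(BJ)/def2-SVP and the LUMO of partner B at -2.3 eV at B3LYP-D3(BJ)/def2-SVP. The gap from the HOMO of partner B to the LUMO of partner A at B3LYP-D3(BJ)/def2-SVP, 8.0 eV, is larger than the gap from the HOMO of partner A to the LUMO of partner B at B3LYP-D3(BJ)/def2-SVP, 4.6 eV.

How far has each bond come? O4-O8 has made 48% of its change in bond order at the transition state. C3-O4 has made 39% of its change in bond order. C6-O4 has made 24% of its change in bond order. H4-O9 has made 14% of its change in bond order. O4-H4 has made 10% of its change in bond order.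

I read the sequence next. Along the path the bonds change in one stage. Along the path O4-O8 changes before O4-H4. Along the path H4-O9 and O4-H4 change together.

One number remains for the whole structure. On average the several forming and breaking bonds stand at 27% of their change in bond order at the transition state. The blind forecast that the transition state would be central does not hold: this is an early transition state.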